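`COC(=O)c1ccc([C@H:6]([CH3:9])[O:3][C:4](C)=[O:8])cc1>>COC(=O)c1ccc([CH:6]=[CH2:9])cc1.C[C:4](=[O:3])[OH:8]`

`C[C:4](=[O:8])[O:3][C@@H:6](C(=O)C(F)(F)F)[CH3:9]>>C[C:4]([OH:8])=[O:3].O=C(C(F)(F)F)[CH:6]=[CH2:9]`

The two reactions shown share their class: either one, taken from left to right as drawn, is an ester pyrolysis (syn elimination of an acid from a carboxylic or carbonic ester).

The 4-(methoxycarbonyl)phenyl member and the trifluoroacetyl member share their reacting core. On the left-hand side of each stands a single molecule, an acetate ester: C6 carries the ester oxygen O3, O3 is joined to the carbonyl carbon C4, C4 bears the carbonyl oxygen O8, and C6 also carries the methyl carbon C9 with its hydrogen H9. On the right-hand side of each stand two molecules, acetic acid and an alkene. The acid holds C4, O3, O8 and H9; the alkene holds C6 and C9. H9-O8 forms, a bond that is new on the right-hand side. H9-C9 breaks. C6-O3 breaks. C9-C6 rises to a double bond, the one of the alkene. O3-C4 rises to a double bond, and C4-O8 drops to a single bond, so the two oxygens trade places on C4: the carbonyl oxygen of the ester is the hydroxyl oxygen of the acid.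

The one group that is changed is the group on C6. In the 4-(methoxycarbonyl)phenyl member it is a benzene ring joined to C6 through a ring carbon, with the methoxycarbonyl group at the opposite ring position, further off from the atoms whose bonds change. In the trifluoroacetyl member it is a ketone carbonyl joined to C6 through its carbon, with a trifluoromethyl group on that carbonyl carbon. On the right-hand side each group is on C6 again, now a carbon of the alkene.

What is compared throughout is the reaction energy at B3LYP-D3(BJ)/def2-SVP in the gas phase; both reaction energies are defined alike: the difference between the separate, relaxed molecules of the two sides, with the left-hand side subtracted; the same structures, optimised at B3LYP-D3(BJ)/def2-SVP, are used for both kinds of energy, and the harmonic frequencies come from that level; reaction energies are ranked with their signs, the more negative being the lower, and not ranked at 1.0 kcal/mol or less apart; each free energy is that of ideal gases at 1 atm and 298.15 K; two product molecules have more free motion than the one reactant had, and only the free energy counts that gain of entropy.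

The reaction energies in electronic energy are 19.0 kcal/mol (the 4-(methoxycarbonyl)phenyl member) and 18.4 kcal/mol (the trifluoroacetyl member): a difference of 0.6 kcal/mol, too close to call.

The 4-(methoxycarbonyl)phenyl member has a reaction energy of 5.1 kcal/mol in free energy, the trifluoroacetyl member one of 3.2 kcal/mol, so that the trifluoroacetyl member lies 1.9 kcal/mol lower.

The difference, the trifluoroacetyl member's reaction energy less the 4-(methoxycarbonyl)phenyl member's, is what a formal exchange would cost or give: the trifluoroacetyl member's reaction forwards together with the 4-(methoxycarbonyl)phenyl member's backwards.

Between electronic energy and free energy the shifts in reaction energy are -13.9 kcal/mol for the 4-(methoxycarbonyl)phenyl member, -15.2 kcal/mol for the trifluoroacetyl member: the difference goes from -0.6 kcal/mol to -1.9 kcal/mol, a change of 1.3 kcal/mol.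

The count for this class covers 204 pairs built from 220 reactions: the median shift of a reaction energy is 14.7 kcal/mol in size, the median change of a difference 0.6 kcal/mol; eight in ten differences change by 1.1 kcal/mol or less; 128 pairs can be ranked in electronic energy, and in free energy the ranking is unchanged in 111, reversed in none and lost, as too close, in 17; this pair was itself counted for the class.

Given a further pair from this class, the difference in electronic energy serves as the estimate in free energy, to within 1.1 kcal/mol eight times out of ten; in 111 of the 128 ranked pairs the lower member stays the same; for a single reaction energy the median shift is 14.7 kcal/mol: at least twice a difference's 0.6 kcal/mol; the counts compare one setting with the other and give no verdict on the harmonic treatment.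

The rule, applied to this pair, misses by 1.3 kcal/mol, outside the 1.1 kcal/mol allowed; no ranking can be given in electronic energy; in free energy the trifluoroacetyl member is the lower.

How often such an estimate holds was counted on some computed cases of the class; for further cases it may hold less often.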